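Take the drawing first, since nothing else here can be checked by eye: `C[C:8](=[S:9])[O:7][c:5]1cccc(-c2cccc(F)c2)c1>>C[C:8]([S:9][c:5]1cccc(-c2cccc(F)c2)c1)=[O:7]`. On the left, C5 is a ring carbon, and its ring bears, meta to C5, a second aromatic ring with a fluorine atom of its own. O7 sits on C5 and joins it to C8. C8 carries a methyl group and, by a double bond, S9. On the right, S9 sits on C5 and on C8, while O7 stands on C8 alone, and the methyl group has stayed where it was. Reading the two sides against each other settles the bookkeeping. C5-S9 forms. C5-O7 breaks. O7-C8 rises to a double bond. C8-S9 drops to a single bond.

The step drawn here, read from left to right, is a 1,3 shift of an aryl group from oxygen to sulfur in O-aryl thiono compounds.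

The drawing stops there, and a sceptic has to ask what it leaves open. How high is the saddle point between the two ends? Is that height a single figure, or does it shift when the method of calculation changes? Does a surrounding medium move it? And where does the step end in energy? A height also means little until its terms are named. Here the level is ωB97M-V/def2-TZVP//B3LYP-D3(BJ)/def2-SVP in the gas phase, energies are told in electronic energy and a barrier is measured from the reactant at its lowest located minimum, save where something else is named.

With those terms in place, the step shows a barrier of 43.6 kcal/mol at ωB97M-V/def2-TZVP//B3LYP-D3(BJ)/def2-SVP in the gas phase, in electronic energy, above the reactant at its lowest located minimum.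

How much of that figure belongs to the method? The test is to hold the geometries still and change only the way the energy is obtained on them. On the geometries optimised at B3LYP-D3(BJ)/def2-SVP, the saddle point's and those of the minima on both sides, the barrier in electronic energy above the reactant at its lowest located minimum in the gas phase comes to 42.0 kcal/mol at B3LYP-D3(BJ)/def2-SVP, 43.5 kcal/mol at ωB97X-D/6-311+G(d,p), 46.0 kcal/mol at ωB97X-D/def2-SVP and 43.6 kcal/mol at ωB97M-V/def2-TZVP.

Each of these needs a comparison with the method that produced the geometries. From B3LYP-D3(BJ)/def2-SVP to ωB97X-D/6-311+G(d,p)//B3LYP-D3(BJ)/def2-SVP the barrier, counted from the reactant at its lowest located minimum, rises by 1.5 kcal/mol; both barriers are in electronic energy in the gas phase. The second comparison has the same starting point. From B3LYP-D3(BJ)/def2-SVP to ωB97X-D/def2-SVP//B3LYP-D3(BJ)/def2-SVP the barrier, counted from the reactant at its lowest located minimum, rises by 4.0 kcal/mol; both barriers are in electronic energy in the gas phase.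

What about the medium? The sceptic takes the cases one at a time. Start with the first solvent. The barrier, counted from the reactant at its lowest located minimum, moves by 0.2 kcal/mol on the way from the gas phase into a conductor-like polarizable continuum model of toluene, at B3LYP-D3(BJ)/def2-SVP, in electronic energy: the two values count as about the same. Its other model comes next. The barrier, counted from the reactant at its lowest located minimum, moves by 0.1 kcal/mol on the way from the gas phase into the SMD (solvation model based on density) continuum model of toluene, at B3LYP-D3(BJ)/def2-SVP, in electronic energy: the two values count as about the same. Now the second solvent. The barrier, counted from the reactant at its lowest located minimum, moves by 0.3 kcal/mol on the way from the gas phase into a conductor-like polarizable continuum model of acetonitrile, at B3LYP-D3(BJ)/def2-SVP, in electronic energy: the two values count as about the same. Its other model closes the comparison. The barrier, counted from the reactant at its lowest located minimum, moves by 0.4 kcal/mol on the way from the gas phase into the SMD (solvation model based on density) continuum model of acetonitrile, at B3LYP-D3(BJ)/def2-SVP, in electronic energy: the two values count as about the same.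

One question remains: where does the step lead? The step ends with a reaction energy of -11.8 kcal/mol at ωB97M-V/def2-TZVP//B3LYP-D3(BJ)/def2-SVP in the gas phase, in electronic energy, between the minima at the two ends of the path. The same path shows a reaction energy of -10.5 kcal/mol at B3LYP-D3(BJ)/def2-SVP in the gas phase, in electronic energy, between the minima at the two ends of the path.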